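Student: For the step `C[C:1]([C-:5](C#N)[N+:3](c1ccco1)=[CH2:8])=[O:2]>>C[C:1]1=[C:5](C#N)[N:3](c2ccco2)[CH2:8][O:2]1`, which number is "the barrier"?

Tutor: Let us start with the bonds, reading the labels. C8-O2 forms, and no bond breaks outright. In the drawing, C1-O2 drops to a single bond. N3-C8 drops to a single bond as well. C5-C1 rises to a double bond. On the left, the open chain carries a formal plus charge on N3 and a formal minus charge on C5. C5 also bears the cyano group and is joined to C1, the carbonyl carbon of the acetyl group. N3 bears the furan ring and the methylene end C8. The oxygen O2 of the acetyl group is the atom that meets C8. On the right, the formal charges are gone. Walking round the new ring from O2, we pass C1, C5, N3 and C8, and come back to O2. The product holds a five-membered ring. As drawn, from left to right, this step is a ring closure of an acyl azomethine ylide to a 4-oxazoline.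

Some questions are open now. How high is the saddle point? From which point does the count begin? How far does the value move from one level of theory to another? And where does the step lead?

Here the level is ωB97M-V/def2-TZVP//B3LYP-D3(BJ)/def2-SVP in the gas phase, energies are told in electronic energy and a barrier is measured from the reactant at its lowest located minimum, save where something else is named. For the reactant `C=[N+](c1ccco1)[C-](C#N)C(C)=O`, the calculation gives a barrier that comes to 2.3 kcal/mol in electronic energy above the reactant at its lowest located minimum at ωB97M-V/def2-TZVP//B3LYP-D3(BJ)/def2-SVP in the gas phase.

Now the starting point. The reactant here is one molecule. A further starting point is the minimum that the path itself reaches on the reactant side. That count gives the step a barrier that comes to 2.3 kcal/mol in electronic energy above the minimum at the reactant end of the path at ωB97M-V/def2-TZVP//B3LYP-D3(BJ)/def2-SVP in the gas phase.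

Next, hold the structures still and change the level of theory. Level after level on the same structures (the saddle point and the minima on both sides, from B3LYP-D3(BJ)/def2-SVP), the barrier in electronic energy above the reactant at its lowest located minimum in the gas phase reads 3.9 kcal/mol at B3LYP-D3(BJ)/def2-SVP, 3.4 kcal/mol at B3LYP-D3(BJ)/def2-TZVP, 5.0 kcal/mol at M06-2X/6-31G(d), 3.0 kcal/mol at ωB97X-D/6-311+G(d,p) and 2.3 kcal/mol at ωB97M-V/def2-TZVP. Each value can then be set against the level that built the geometries. In the first comparison, going from B3LYP-D3(BJ)/def2-SVP to B3LYP-D3(BJ)/def2-TZVP//B3LYP-D3(BJ)/def2-SVP, in electronic energy in the gas phase, moves the barrier, counted from the reactant at its lowest located minimum, by 0.5 kcal/mol: the two values count as about the same. In the second, going from B3LYP-D3(BJ)/def2-SVP to M06-2X/6-31G(d)//B3LYP-D3(BJ)/def2-SVP, in electronic energy in the gas phase, raises the barrier, counted from the reactant at its lowest located minimum, by 1.1 kcal/mol. In the third, going from B3LYP-D3(BJ)/def2-SVP to ωB97X-D/6-311+G(d,p)//B3LYP-D3(BJ)/def2-SVP, in electronic energy in the gas phase, moves the barrier, counted from the reactant at its lowest located minimum, by 0.9 kcal/mol: the two values count as about the same.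

Last comes the end of the path, the ring `CC1=C(C#N)N(c2ccco2)CO1`. The step has a reaction energy that comes to -18.1 kcal/mol in electronic energy between the minima at the two ends of the path at ωB97M-V/def2-TZVP//B3LYP-D3(BJ)/def2-SVP in the gas phase. It also has a reaction energy that comes to -11.6 kcal/mol in electronic energy between the minima at the two ends of the path at B3LYP-D3(BJ)/def2-SVP in the gas phase.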